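On seeing the two structures, the forecaster thought of a single bond being added across a double bond through a tight array of four atoms. The drawn reaction is `C[C:4](=O)[OH:8].OO[CH:9]=[CH2:1]>>C[C:4](=O)[CH:9](OO)[CH2:1][OH:8]`. Read off the drawing, C4-O8 breaks, C4-C9 forms and O8-C1 forms. The carbonyl group on C4 stands in reactant and product alike, the hydroxyl hydrogen stays on O8, and the product is an open chain.

The forecaster reasoned that nothing would ease the passage through such an array. It reasoned that the pi bond of the alkene would have to be given up before the new sigma bonds could pay anything back, and it expected a costly addition for that reason. The forecaster argued that the hydroperoxy group on C9 should push electron density toward the terminal carbon C1. In the forecaster's view, C1 would have been the natural partner of the carbonyl carbon C4, whereas the drawn pairing should be the inverted one. The forecaster concluded that charge transfer would stabilise the transition state only weakly, and it thought that the carbonyl group would help only by taking up some charge as O8 leaves. The methyl group was expected to play no part. For the geometry, the forecaster pictured all changes advancing evenly, with the new carbon-carbon contact expected to be long. It expected the bond from C4 to O8 to be stretched to much the same length. The forecaster assumed that the sigma bonds would stand midway between made and unmade, and from this it guessed a central transition state.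

Now the calculation. For naming, partner A is `C[C:4](=O)[OH:8]`, which bears C4 and O8, and partner B is `[CH2:1]=[CH:9]OO`, which bears C1 and C9. The reacting atoms C4, O8, C1 and C9 form a ring of four atoms at the saddle point, and the path has a single stage. The question of cost comes next, and it needs a convention: the level is ωB97M-V/def2-TZVP//B3LYP-D3(BJ)/def2-SVP in the gas phase and the energies are given in electronic energy, unless something else is named; a barrier is counted from the complex of the two partners. Splitting the climb from the separated molecules into its parts, the 34.7 kcal/mol of electronic energy to distort partner A, the 17.1 kcal/mol of electronic energy to distort partner B and the electronic interaction energy of 3.0 kcal/mol between them add up to the barrier of 54.8 kcal/mol in electronic energy above the separated molecules at B3LYP-D3(BJ)/def2-SVP in the gas phase. Between the two molecules, the electronic distortion energy of partner B at B3LYP-D3(BJ)/def2-SVP in the gas phase, 17.1 kcal/mol, is smaller than that of partner A, 34.7 kcal/mol. Counted from the complex, the optimised structures yield a barrier in electronic energy above the complex of the two partners at ωB97M-V/def2-TZVP//B3LYP-D3(BJ)/def2-SVP in the gas phase that comes to 68.7 kcal/mol. The blind forecast of 60.0 kcal/mol for the barrier in electronic energy above the complex of the two partners at ωB97M-V/def2-TZVP//B3LYP-D3(BJ)/def2-SVP in the gas phase lies 8.7 kcal/mol under the calculated value. Across the whole step the calculation finds a 3.6 kcal/mol reaction energy in electronic energy between the minima at the two ends of the path at ωB97M-V/def2-TZVP//B3LYP-D3(BJ)/def2-SVP in the gas phase.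

The geometry of the saddle point is taken bond by bond. The new carbon-carbon bond appears with C4-C9 measuring 1.85 Å at the transition state, on its way to C4-C9 measuring 1.54 Å at the product end of the path. On this distance, the blind forecast of 2.05 Å for C4-C9 at the transition state is 0.20 Å longer than the calculated value. The bond that is given up starts with C4-O8 measuring 1.34 Å at the reactant end of the path and the saddle point has C4-O8 measuring 1.58 Å at the transition state. The forecast of 1.95 Å for C4-O8 is 0.37 Å longer than the calculated value. For the remaining contact of the ring, O8-C1 at the transition state, 1.98 Å, is longer than C4-O8, 1.58 Å.

How far each bond has come is a matter of bond orders, and here charges are IAO charges and bond orders are Wiberg bond orders in the IAO basis, at B3LYP-D3(BJ)/def2-SVP. In these terms C4-C9 has made 56% of its change in bond order at the transition state, and C4-O8 has made 40% of its change in bond order. For the carbon-oxygen bond to the terminus, O8-C1 has made 35% of its change in bond order. By this measure the changes have advanced less evenly than the forecaster pictured. The alkene bond keeps a bond order of 1.26 for C9-C1. Averaged over the ring, the three forming and breaking bonds have made 44% of their change in bond order on average, and the computed structure carries a synchronicity of 0.86 at the transition state. As to where the saddle point lies along the path, the blind forecast that the transition state would be central holds: the transition state is central.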